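Look at the reacting atoms as drawn. In the nitrone `C=C/[CH:9]=[N+:3](/C)[O-:4]`, C9 carries one hydrogen and a vinyl group, N3 carries a methyl group and the formal positive charge, and O4 holds the formal negative charge. In the imine `COC[N:2]=[CH2:1]`, C1 is a bare methylene end and N2 carries a methoxymethyl group. The step as drawn: `C=C/[CH:9]=[N+:3](/C)[O-:4].COC[N:2]=[CH2:1]>>C=C[C@@H:9]1[N:3](C)[O:4][N:2](COC)[CH2:1]1`. As drawn, from left to right, this step is a 1,3-dipolar cycloaddition of a nitrone to an imine. This way round is one of two ways in which these two partners could add; calculation alone does not settle which way such partners take in an experiment.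

The product `C=C[C@H:9]1[CH2:1][N:2](COC)[O:4][N:3]1C` is one neutral five-membered ring of two carbons, two nitrogens and one oxygen. Two bonds are new on the product side: C9-C1 joins the two carbons, and O4-N2 ties the nitrone's oxygen to the imine's nitrogen. C9-N3 drops to a single bond, and C1-N2 drops to a single bond too. Neither formal charge is left on N3 or O4. O4 had one bond, to N3, and now has two, both to nitrogen, giving a nitrogen-oxygen-nitrogen chain inside the ring. C1 is now a ring methylene between C9 and N2. C9 is drawn with a defined configuration in the product, its vinyl group on a ring carbon bonded to N3 and C1.

One set of geometries, optimised at B3LYP-D3(BJ)/def2-SVP, serves both levels; each reaction energy is taken between the separate, relaxed molecules of the two sides; electronic energies in the gas phase are used throughout. For this step the calculation gives a reaction energy of 6.4 kcal/mol at B3LYP-D3(BJ)/def2-SVP and of 13.4 kcal/mol at B3LYP-D3(BJ)/def2-TZVP: a shift of +7.0 kcal/mol. Among the 73 steps counted for this class, the median shift is +7.7 kcal/mol, with eight of ten between +6.9 kcal/mol and +9.6 kcal/mol; this step, one of those counted, lies inside that span. For a further step of this class, its reaction energy at B3LYP-D3(BJ)/def2-SVP plus 7.7 kcal/mol stands for the one at B3LYP-D3(BJ)/def2-TZVP, with a margin of 1.9 kcal/mol, that span's farthest reach from its median; the margin is on the shift between the two levels alone, not on how accurate either level is. Applied to this step, the rule turns 6.4 kcal/mol into 14.1 kcal/mol (plus 7.7 kcal/mol), against 13.4 kcal/mol at B3LYP-D3(BJ)/def2-TZVP; the difference, 0.7 kcal/mol, is inside the margin. With the geometries unchanged, a better level, ωB97M-V/def2-TZVP, gives this step a reaction energy of +1.9 kcal/mol.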